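`C[C:5](=[O:9])[C:10](c1ncco1)=[C:3]=[O:1].C[CH:2]=[O:4]`

The bonds to be made are O9-C2 and C3-O4, and the reaction as drawn shows where they lie: `C[C:5](=[O:9])[C:10](c1ncco1)=[C:3]=[O:1].C[CH:2]=[O:4]>>C[C:5]1=[C:10](c2ncco2)[C:3](=[O:1])[O:4][C@H:2](C)[O:9]1`. As drawn, from left to right, this step is a [4+2] cycloaddition of an alpha-oxoketene with a carbonyl compound to a 1,3-dioxin-4-one. The drawing has no bond that is lost outright: each atom stays joined to its old neighbours.

In `C[C:5](=[O:9])[C:10](c1ncco1)=[C:3]=[O:1]`, C3 is the ketene carbon, double-bonded to O1 and to C10. C10 carries the oxazole ring and is joined by a single bond to C5, and C5 bears a methyl group and the carbonyl oxygen O9. In `C[CH:2]=[O:4]`, C2 bears a methyl group and a hydrogen and is double-bonded to O4. The new connections therefore run from O9 to C2 and from O4 to C3.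

Three further bonds lose double-bond status in the drawing. O9-C5 drops to a single bond. C10-C3 drops to a single bond. C2-O4 drops to a single bond. Meanwhile C5-C10 rises to a double bond. The product `C[C:5]1=[C:10](c2ncco2)[C:3](=[O:1])[O:4][C@H:2](C)[O:9]1` holds a six-membered ring. Going round it one passes C5, C10, C3, O4, C2 and O9, and C2 is now a stereocentre carrying its methyl group.

What the structures leave open is how the energy runs along this path. Barriers are counted from the complex of the two partners; unless something else is named they are given in electronic energy, in the gas phase, at B3LYP-D3(BJ)/def2-SVP. The bond orders are of Wiberg's kind, in the IAO basis.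

The two distances to watch are O9-C2 and C3-O4. In the calculation, at 24% of the stretch of the path in which the bonds change the electronic energy at B3LYP-D3(BJ)/def2-SVP in the gas phase is 8.8 kcal/mol above the complex of the two partners, with O9-C2 at 2.34 Å (bond order 0.08), C3-O4 at 2.16 Å (0.17). Where does the transition state lie? The transition state lies at 34% of the stretch of the path in which the bonds change. How high does it stand? The calculation arrives at a barrier in electronic energy above the complex of the two partners at B3LYP-D3(BJ)/def2-SVP in the gas phase that comes to 9.0 kcal/mol. Beside it stands a barrier in electronic energy above the complex of the two partners at ωB97M-V/def2-TZVP//B3LYP-D3(BJ)/def2-SVP in the gas phase that comes to 11.9 kcal/mol. How far have the two forming bonds changed at that point? The two forming bonds have made 17% of their change in bond order at the transition state, on average: by that measure (under 40% early, over 60% late) it is early; where it lies on the way, in per cent of the stretch, is another measure. The path runs in one stage.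

Further on, O9-C2 and C3-O4 remain the bonds to look at. At 98% of the stretch of the path in which the bonds change the electronic energy at B3LYP-D3(BJ)/def2-SVP in the gas phase is 17.8 kcal/mol below the complex of the two partners, with O9-C2 at 1.48 Å (bond order 0.86), C3-O4 at 1.41 Å (0.92). At 98% of that stretch the path is not yet at its end: the energy there lies 6.9 kcal/mol above the minimum at the product end of the path. The step carries a -24.7 kcal/mol reaction energy in electronic energy between the minima at the two ends of the path at B3LYP-D3(BJ)/def2-SVP in the gas phase.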